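The question: in `C[N-:4][N+:2]#[C:5]C(F)(F)F.FC(F)(F)[C:7]#[CH:3]>>C[n:4]1[n:2][c:5](C(F)(F)F)[c:7](C(F)(F)F)[cH:3]1`, what are the molecules on each side, and which bonds between the labelled atoms differ from one side to the other?

As drawn, from left to right, this step is a 1,3-dipolar cycloaddition of a nitrile imine to an alkyne.

On the left, N4 carries a methyl group and a formal negative charge; it is bonded to N2, which carries a formal positive charge and stands in a triple bond to C5, and C5 carries a trifluoromethyl group. The alkyne is terminal: C3 bears a hydrogen, C7 bears a trifluoromethyl group, and a triple bond joins these two carbons. On the right stands a neutral pyrazole, a ring of five atoms in the sequence N4, N2, C5, C7, C3. Two bonds are new on the product side. C5-C7 forms, joining the carbon end of the nitrile imine to the alkyne carbon with the trifluoromethyl group, and N4-C3 forms, joining the nitrogen with the methyl group to the alkyne carbon with the hydrogen. Every pair of atoms bonded on the left stays bonded on the right, so no connection is gone. C5-N2 and C7-C3 are triple bonds on the left and double bonds in a valence drawing of the ring. The two trifluoromethyl groups stand on neighbouring ring carbons, C5 and C7, and the ring hydrogen on C3 is adjacent to N4 with its methyl group.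

Each reaction energy is taken between the separate, relaxed molecules of the two sides; all energies are electronic energies in the gas phase; the geometries come from B3LYP-D3(BJ)/def2-SVP and stay the same at both levels. From B3LYP-D3(BJ)/def2-SVP to B3LYP-D3(BJ)/def2-TZVP this step's reaction energy goes from -122.4 kcal/mol to -112.2 kcal/mol; the shift is +10.2 kcal/mol. In this class, with 384 steps counted, shifts run from +7.9 kcal/mol to +10.2 kcal/mol in eight cases of ten, with a median of +8.7 kcal/mol; among those counted, this step lies at the upper end of that span. With a further step of this class in hand, the reaction energy at B3LYP-D3(BJ)/def2-TZVP is estimated as the one at B3LYP-D3(BJ)/def2-SVP plus 8.7 kcal/mol, usually to within 1.5 kcal/mol (how far the span above reaches from its median); it is the shift's spread that the margin measures: how near either level comes to the true value is another matter. This step by the rule: -122.4 kcal/mol plus 8.7 kcal/mol comes to -113.7 kcal/mol; at B3LYP-D3(BJ)/def2-TZVP the calculation gives -112.2 kcal/mol; 1.5 kcal/mol apart, inside the margin.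

How often such an estimate holds was counted on some computed cases of the class; for further cases it may hold less often.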